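Start with the groups on the drawing, which sit on or next to every atom that takes part: `CO[C:9]1=[C:7](OC)[C@H:1](OC(F)(F)F)[C:6]1=O>>CO[C:9](/[C:7](OC)=[CH:1]/OC(F)(F)F)=[C:6]=O`. The step drawn here, read from left to right, is an electrocyclic ring opening of a cyclobutenone to a vinylketene.

The starting material, `CO[C:9]1=[C:7](OC)[C@H:1](OC(F)(F)F)[C:6]1=O`, is a ring of four carbons: C9, C7, C1 and C6. C9 and C7 share the double bond of the ring, and each of these two carbons carries a methoxy group. C1 stands next to C7 and is the one ring carbon with a hydrogen on it. It also carries a trifluoromethoxy group through oxygen, and as drawn it is a stereocentre. C6 is the carbonyl carbon of the ring and stands between C1 and C9. So the carbonyl carbon has a methoxy-bearing carbon on one side and the carbon with the trifluoromethoxy group on the other.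

One ring bond breaks in this step: C6-C1, the single bond from the carbonyl carbon to the carbon with the trifluoromethoxy group. No atom joins or leaves the molecule, and the ring opens to a chain of the same four carbons, in the order C6, C9, C7, C1. C9-C7 drops to a single bond.

The product is `CO[C:9](=[C:6]=O)/[C:7](=[CH:1]/OC(F)(F)F)OC`. C6-C9 rises to a double bond, so C6 now bears two double bonds, one to its oxygen and one to C9, and that is the ketene end of the chain. C7-C1 rises to a double bond, so C1 is now the vinyl end, bearing its hydrogen and the trifluoromethoxy group.

Counted from the minimum at the reactant end of the path; in this class one molecule passes through the saddle point; all at B3LYP-D3(BJ)/def2-SVP in the gas phase, the geometries and harmonic frequencies too. Vibrations keep half a quantum each even at absolute zero: the zero-point energy; its change on the way to the saddle point goes into the barrier. A correction of -1.7 kcal/mol leads from 27.1 kcal/mol in electronic energy to 25.4 kcal/mol with zero-point energy. Over 96 counted reactions of the class: a median of -1.6 kcal/mol, -1.8 kcal/mol to -1.4 kcal/mol for four in five. Among these reactions a correction of -1.6 kcal/mol brought the electronic barrier to the one with zero-point energy, within a margin of 0.2 kcal/mol, in at least four cases in five. Here: 27.1 kcal/mol less 1.6 kcal/mol leaves 25.5 kcal/mol, against 25.4 kcal/mol computed: 0.1 kcal/mol apart, inside the margin.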